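On seeing the two structures, the forecaster thought of a cycloaddition in which a four-carbon chain and a ring alkene close a new six-membered ring. The drawn structures say this much. The open-chain molecule `[CH2:1]=[CH:2]/[CH:3]=[CH:9]/Cl` has two double bonds in a row, with a chlorine on C9 at one end and a plain methylene, C1, at the other. The cyclic imide `O=C1[CH:5]=[CH:8]C(=O)N1C1CC1` has its alkene, C5 and C8, between two carbonyl groups, and a cyclopropyl group on nitrogen. In the product `O=C1[C@@H:8]2[C@H:9](Cl)[CH:3]=[CH:2][CH2:1][C@@H:5]2C(=O)N1C1CC1` C1-C5 and C9-C8 are new bonds, and the remaining double bond of the new ring lies between C2 and C3.

The forecaster reasoned that the two carbonyl groups should pull electron density from the alkene and make it a good acceptor. It thought that chlorine would do little to activate the chain, so the barrier was expected to be moderate. The forecaster argued that the chlorine end would be the more encumbered and the slightly poorer in electrons, so C9-C8 was expected to stay the longer contact and C1-C5 the shorter one at the transition state. On the look of the transition state, the forecaster judged that it should be central, given the barrier it expected.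

Now to the calculation, beginning with names: partner A is `[CH2:1]=[CH:2]/[CH:3]=[CH:9]/Cl`, which bears C1, C2, C3 and C9, and partner B is `O=C1[CH:5]=[CH:8]C(=O)N1C1CC1`, which bears C5 and C8. The reacting atoms form a ring of six atoms at the transition state, which is endo, and the path has a single stage. The vibration that carries the system over the top appears as a single imaginary frequency of 437i cm-1.

Geometry comes next, and the methylene end is a good place to start. The optimised saddle point has a C1-C5 distance of 2.18 Å at the transition state. On this contact, the forecast of 2.16 Å for C1-C5 is 0.02 Å shorter than the calculated value and counts as a hit. At the chlorine-bearing end the same structure shows a C9-C8 distance of 2.35 Å. The forecast of 2.36 Å for C9-C8 is 0.01 Å longer than the calculated value and counts as a hit. For scale, the finished ring has a C1-C5 distance of 1.55 Å at the product end of the path and a C9-C8 distance of 1.55 Å.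

How far have the bonds come at that point? A word on definitions is needed here: bond orders are Wiberg bond orders in the IAO basis and charges are IAO charges, at B3LYP-D3(BJ)/def2-SVP. Counted that way, C1-C5 has made 37% of its change in bond order at the transition state, and C9-C8 has made 28% of its change in bond order. Across the pair, on average the two forming bonds stand at 33% of their change in bond order. The bonds of the old framework can be read the same way: the chain shows a bond order of 1.47 for C1-C2 and a bond order of 1.47 for C3-C9, with a bond order of 1.38 for C2-C3 between them. The alkene of the imide stands at a bond order of 1.46 for C5-C8. As to where the saddle point lies along the way, the blind forecast that the transition state would be central does not hold: the transition state is early.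

Some charge also passes between the two molecules: partner A has given up 0.14 e of charge at the transition state. The orbital energies give the direction a background, because the gap from the HOMO of partner A to the LUMO of partner B at B3LYP-D3(BJ)/def2-SVP, 3.6 eV, is smaller than the gap from the HOMO of partner B to the LUMO of partner A at B3LYP-D3(BJ)/def2-SVP, 5.9 eV.

That leaves the energies, and a convention has to be fixed for them: energies are given in electronic energy with zero-point energy at ωB97M-V/def2-TZVP//B3LYP-D3(BJ)/def2-SVP in the gas phase, unless something else is named, and a barrier is counted from the separated molecules. What does it cost to bend each molecule into its shape at the saddle point, and what comes back when they meet? In the breakdown, the 18.2 kcal/mol of electronic energy to distort partner A, the 8.5 kcal/mol of electronic energy to distort partner B and the electronic interaction energy of -21.1 kcal/mol between them add up to the barrier of 5.6 kcal/mol in electronic energy above the separated molecules at B3LYP-D3(BJ)/def2-SVP in the gas phase. For a chemist thinking about a medium, going from the gas phase to the SMD (solvation model based on density) continuum model of toluene at B3LYP-D3(BJ)/def2-SVP, in electronic energy, moves the barrier, counted from the separated molecules, by 0.4 kcal/mol, which counts as about the same. The overall change from starting materials to the bicyclic product is a -44.0 kcal/mol reaction energy in electronic energy with zero-point energy between the separate, relaxed molecules of the two sides at ωB97M-V/def2-TZVP//B3LYP-D3(BJ)/def2-SVP in the gas phase. The height of the climb was evaluated with several methods. The method of the geometry itself gives a 7.3 kcal/mol barrier in electronic energy with zero-point energy above the separated molecules at B3LYP-D3(BJ)/def2-SVP in the gas phase. A second treatment yields an 11.8 kcal/mol barrier in electronic energy with zero-point energy above the separated molecules at B3LYP-D3(BJ)/def2-TZVP//B3LYP-D3(BJ)/def2-SVP in the gas phase. The reference treatment of this text arrives at a 14.5 kcal/mol barrier in electronic energy with zero-point energy above the separated molecules at ωB97M-V/def2-TZVP//B3LYP-D3(BJ)/def2-SVP in the gas phase. Against that number, the blind forecast of 17.0 kcal/mol for the barrier in electronic energy with zero-point energy above the separated molecules at ωB97M-V/def2-TZVP//B3LYP-D3(BJ)/def2-SVP in the gas phase lies 2.5 kcal/mol over the calculated value.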